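How high is the barrier for this step, and how far does that number differ from one level of theory to another?

Let us begin with the bonds that have to be made and broken, and read them from the reaction as drawn: `CC(=O)c1ccc[c:7]([N:9]=[N+:1]=[N-:4])[n:2]1>>CC(=O)c1ccc[c:7]2[n:9][n:1][n:4][n:2]12`. On the left, C7 of the six-membered ring carries the azide chain through N9, and the chain runs on through N1 to its end atom, N4. N2 is the ring nitrogen bonded to C7. The acetyl group stands on the other carbon next to N2. The bond to be made is N2-N4: the end of the chain reaches back to the ring nitrogen. No bond has to break outright. The bond order of C7-N9 goes up, and that of N1-N4 goes down. In the drawn azide, N1 carries a formal plus charge and N4 a formal minus charge; on the right, neither charge is drawn. There, a new five-membered ring of four nitrogens and one carbon shares an edge with the six-membered ring.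

As drawn, from left to right, this step is an azide-tetrazole ring closure.

The saddle point and the minima on both sides were optimised at B3LYP-D3(BJ)/def2-SVP in the gas phase, and every other level below is a single point on those geometries. Two questions are open. What does the climb to the saddle point cost, and where does the product lie relative to the reactant? And how far do those numbers differ when the level changes and the geometries stay as they are?

Unless something else is named, an energy here is an electronic energy at B3LYP-D3(BJ)/def2-SVP in the gas phase, and a barrier is counted from the reactant at its lowest located minimum. For the closure of the new ring, the calculation gives a 21.3 kcal/mol barrier in electronic energy above the reactant at its lowest located minimum at B3LYP-D3(BJ)/def2-SVP in the gas phase. The step comes with a 4.2 kcal/mol reaction energy in electronic energy between the separate, relaxed molecules of the two sides at B3LYP-D3(BJ)/def2-SVP in the gas phase.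

Now keep the functional and swap the basis set, one basis set after another. The next single point yields an 18.2 kcal/mol barrier in electronic energy above the reactant at its lowest located minimum at B3LYP-D3(BJ)/6-31G(d)//B3LYP-D3(BJ)/def2-SVP in the gas phase. For the two sides of the step, it yields a 0.7 kcal/mol reaction energy in electronic energy between the separate, relaxed molecules of the two sides at B3LYP-D3(BJ)/6-31G(d)//B3LYP-D3(BJ)/def2-SVP in the gas phase. In electronic energy in the gas phase, the change from B3LYP-D3(BJ)/def2-SVP to B3LYP-D3(BJ)/6-31G(d)//B3LYP-D3(BJ)/def2-SVP lowers the barrier, counted from the reactant at its lowest located minimum, by 3.1 kcal/mol.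

What about the remaining basis set with that same functional? Here the calculation arrives at a 21.1 kcal/mol barrier in electronic energy above the reactant at its lowest located minimum at B3LYP-D3(BJ)/def2-TZVP//B3LYP-D3(BJ)/def2-SVP in the gas phase. Its figure for the two sides is a 4.8 kcal/mol reaction energy in electronic energy between the separate, relaxed molecules of the two sides at B3LYP-D3(BJ)/def2-TZVP//B3LYP-D3(BJ)/def2-SVP in the gas phase. In electronic energy in the gas phase, the change from B3LYP-D3(BJ)/def2-SVP to B3LYP-D3(BJ)/def2-TZVP//B3LYP-D3(BJ)/def2-SVP moves the barrier, counted from the reactant at its lowest located minimum, by 0.2 kcal/mol, which counts as about the same.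

Last comes a level that keeps this basis set and takes another functional. On those geometries, the calculation comes to a 20.5 kcal/mol barrier in electronic energy above the reactant at its lowest located minimum at PBE0-D3(BJ)/def2-TZVP//B3LYP-D3(BJ)/def2-SVP in the gas phase. The two sides of the step stand at a -0.9 kcal/mol reaction energy in electronic energy between the separate, relaxed molecules of the two sides at PBE0-D3(BJ)/def2-TZVP//B3LYP-D3(BJ)/def2-SVP in the gas phase. In electronic energy in the gas phase, the change from B3LYP-D3(BJ)/def2-SVP to PBE0-D3(BJ)/def2-TZVP//B3LYP-D3(BJ)/def2-SVP moves the barrier, counted from the reactant at its lowest located minimum, by 0.8 kcal/mol, which counts as about the same.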